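Start with what the drawing gives, the groups at the reacting atoms: `CO/[CH:10]=[CH:2]/C#N.FC(F)(F)[C:4](=[O:9])[O:6][OH:3]>>CO[C@H:10]1[C@H:2](C#N)[O:3]1.FC(F)(F)[C:4]([OH:9])=[O:6]`.

The step drawn here, read from left to right, is an epoxidation of an alkene by a peracid (the Prilezhaev reaction).

The alkene has one substituent and one hydrogen on each end of its double bond. C10 bears a methoxy group, attached through the methoxy oxygen, and C2 bears a cyano group. The C10-C2 double bond is drawn trans, with methoxy and cyano on opposite sides of it. The methoxy oxygen and the cyano group carry no labels, and both appear unchanged in the product.

The peracid is a short chain. A trifluoromethyl group stands on the carbonyl carbon C4, and C4 is double-bonded to O9 and single-bonded to O6. O6 is joined to O3, and O3 is capped by H3. That O3-O6 link is the only oxygen-oxygen bond in the molecule. The trifluoromethyl group has no bond on the list of changes.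

O3 is the atom transferred to the alkene. C10-O3 forms and C2-O3 forms, and the C10-C2 double bond drops to a single bond. O3 loses both of its old partners: O3-O6 breaks and O3-H3 breaks. H3 gets a new partner in the same step, as H3-O9 forms. At the carbonyl carbon, C4-O9 drops to a single bond and O6-C4 rises to a double bond.

New in the first product is a three-membered ring of two carbons and one oxygen, an epoxide, with the methoxy group on one ring carbon and the cyano group on the other. The second product is a carboxylic acid that still bears the trifluoromethyl group.

Both barriers count from the separated molecules, at B3LYP-D3(BJ)/def2-SVP, with geometries and harmonic frequencies of that level, as ideal gases at 298.15 K and 1 atm each; in this class two molecules meet at the saddle point. Added here are the changes in zero-point energy and thermal enthalpy and the entropy term, which is minus the temperature times the change in entropy. In electronic energy 9.9 kcal/mol, in free energy 21.0 kcal/mol: this reaction's correction comes to +11.1 kcal/mol. By itself the entropy term is +11.4 kcal/mol: two molecules that moved freely are one unit at the saddle point, and that motion is now vibration. 177 reactions counted for the class: a median correction of +10.8 kcal/mol, four in five between +10.2 kcal/mol and +11.8 kcal/mol; here it lies inside that range. What to try on a further reaction of the class: add 10.8 kcal/mol, allow a margin of 1.0 kcal/mol; at least four cases in five stayed inside that. For this reaction the sum is 20.7 kcal/mol, the computed barrier 21.0 kcal/mol: a gap of 0.3 kcal/mol, inside the margin.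

How often such an estimate holds was counted on some computed cases of the class; for further cases it may hold less often.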